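What can be read off the drawings before any number is asked for? The first reactant, `[H]/[N:7]=[CH:5]\N`, has a carbon-nitrogen double bond, C5-N7, with an amino group on C5 and one hydrogen on N7. The second, `C[CH2:10][CH:9](C)N`, has a carbon, C9, that bears an amino group, a methyl group and the hydrogen H9. Its neighbour C10 is a methylene carbon with a methyl group on it.

Which bonds does each channel change? Channel 2 is `[H]/[N:7]=[CH:5]\N.C[CH2:10][CH:9](C)N>>C/[CH:10]=[C:9](/C)N.N[CH2:5][NH2:7]`. Here C5-H9 forms and N7-H10 forms, while H9-C9 breaks and H10-C10 breaks. In the products C9-C10 rises to a double bond and C5-N7 drops to a single bond. Channel 1 is `[H]/[N:7]=[CH:5]\N.C[CH2:10][CH:9](C)[NH2:11]>>[H]/[N:11]=[CH:9]\C.C[CH2:10][CH:5](N)[NH2:7]`. Here C5-C10 forms and N7-H11 forms, while C10-C9 breaks and H11-N11 breaks. C9-N11 rises to a double bond, and C5-N7 again drops to a single bond. In each channel the reacting atoms form a ring of six atoms at the saddle point.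

What would one say from the structures alone? The forecaster reasoned that channel 1 must give up a strong, nonpolar carbon-carbon bond. It reasoned that the shifting alkyl carbon has no lone pair and no empty orbital to guide it. The forecaster argued that channel 2 hands over only hydrogens, which it thought small and easy to shift. It thought that the nitrogen lone pair next to C9 would weaken the donor bonds, and that the new alkene would profit from the neighbouring nitrogen. The forecaster expected that channel 2 would have the lower barrier, and it expected the gap to be wide.

What must be fixed before an energy can be named? The convention: unless something else is named, an energy here is an electronic energy at B3LYP-D3/TZVP in the gas phase, and a barrier is counted from the separate reactants, each as the data set optimised it on its own. The energies are the RGD1 data set's own, at B3LYP-D3/TZVP; the set assigned each saddle point to its reaction with a trained classifier and reports no path followed from any of them at a DFT level; bond orders and charges are ours, at B3LYP-D3(BJ)/def2-SVP on the data set's geometries. Concerning which of the two barriers lies below the other, the blind forecast that channel 2 would have the lower barrier holds: the barrier in electronic energy at B3LYP-D3/TZVP in the gas phase (above the separate reactants, each as the data set optimised it on its own) on channel 1, 66.6 kcal/mol, is higher than that on channel 2, 52.7 kcal/mol. As to the size of the gap, the blind forecast of 30.0 kcal/mol for the gap by which channel 2 would lie below the other, both barriers taken in electronic energy at B3LYP-D3/TZVP in the gas phase (above the separate reactants, each as the data set optimised it on its own), came out 16.1 kcal/mol too large.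

What does each saddle point look like? The optimised structure has lengths of 1.22 Å for C5-H9 and 1.50 Å for N7-H10 and 1.54 Å for H9-C9 and 1.24 Å for H10-C10 at the transition state of channel 2. A length alone says nothing on how much of a bond's change is made, and for that a scale is needed: by bond order is meant the Wiberg bond order in the IAO basis, at B3LYP-D3(BJ)/def2-SVP on the data set's geometries. On the two new bonds: C5-H9 is further along than N7-H10 at the transition state of channel 2. On the two bonds from carbon to hydrogen that break: at the transition state of channel 2, H9-C9 is further along than H10-C10, and H10-C10 at the transition state of channel 2, 1.24 Å, is shorter than H9-C9, 1.54 Å.

And the other saddle point? It shows lengths of 2.61 Å for C5-C10 and 1.12 Å for N7-H11 and 2.45 Å for C10-C9 and 1.50 Å for H11-N11 at the transition state of channel 1. For the new carbon-carbon bond set against its partner, N7-H11 is further along than C5-C10 at the transition state of channel 1. Set against the old carbon-carbon bond, C10-C9 is further along than C5-C10 at the transition state of channel 1. For the two breaking bonds, H11-N11 and C10-C9 are about equally far along at the transition state of channel 1.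

How do the barriers stand side by side? Channel 2 has the lower barrier of the two channels told here, and the barrier in electronic energy at B3LYP-D3/TZVP in the gas phase (above the separate reactants, each as the data set optimised it on its own) of channel 2 lies 13.9 kcal/mol below that of channel 1.

Do the product sides differ in energy? In the calculation, the reaction energy in electronic energy at B3LYP-D3/TZVP in the gas phase (between the molecules of the two sides, each as the data set optimised it on its own) on channel 1, 8.1 kcal/mol, and that on channel 2, 8.4 kcal/mol, are about the same. Where does each saddle point stand between its two sides? The transition state is central in both channels, and the mean share of their change in bond order that the four forming and breaking bonds have made at the transition state of channel 1, 57%, is larger than that at the transition state of channel 2, 51%. How evenly do the four bonds share the change? The synchronicity at the transition state of channel 1, 0.81, and that at the transition state of channel 2, 0.79, are about the same.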